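We have one bond to make and none to break outright in `C1CC1[C:4]#[N+:1][N-:5][CH:7]=[CH2:2]>>C1CC1[C:4]1=[N:1][N:5]=[CH:7][CH2:2]1`: C4-C2 forms. As drawn, from left to right, this step is a 1,5-electrocyclisation of an N-vinyl nitrile imine. Let us walk the left-hand structure along its chain. The cyclopropyl ring is attached to C4, C4 is triply bonded to N1, N1 is bonded to N5, N5 to C7, and C7 is doubly bonded to C2, the methylene end. N1 carries the formal positive charge and N5 the formal negative charge. The right-hand structure carries no formal charges at all.

The drawn product has a five-membered ring with the cyclopropyl ring as its one substituent. Going round that ring from C4, we meet N1, N5, C7 and C2, and C2 closes back onto C4. Now we compare the two drawings bond by bond. N5-C7 rises to a double bond. C7-C2 drops to a single bond. C4-N1 is drawn triple on the left and double on the right. N5-N1 is drawn single on both sides. So the new ring bond comes with a shift of the drawn multiple bonds along the chain. C4 and C2 are the two atoms to keep our eyes on as we walk the path.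

For the curve we are about to sketch, the level is B3LYP-D3(BJ)/def2-SVP in the gas phase and the energies are given in electronic energy, unless something else is named; a barrier is counted from the minimum at the reactant end of the path. Bond orders are Wiberg bond orders in the IAO basis.

Where does the transition state lie? The transition state lies at 30% of the stretch of the path in which the bonds change. The bond to read there is C4-C2. 30% into the stretch of the path in which the bonds change, the electronic energy at B3LYP-D3(BJ)/def2-SVP in the gas phase stands at 16.4 kcal/mol above the minimum at the reactant end of the path; C4-C2 is 2.40 Å long (bond order 0.33).

How high is the barrier? The calculation gives a barrier in electronic energy above the minimum at the reactant end of the path at B3LYP-D3(BJ)/def2-SVP in the gas phase that comes to 16.4 kcal/mol. Beside it stands a barrier in electronic energy above the minimum at the reactant end of the path at ωB97M-V/def2-TZVP//B3LYP-D3(BJ)/def2-SVP in the gas phase that comes to 12.8 kcal/mol.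

Is this transition state early or late? Judged by how far the bond change has come at the transition state, 25% (under 40% early, over 60% late), the transition state is early; the per cent of the stretch says where it lies on the way, which is another measure. Along the path the bonds change in one stage.

Where on the stretch does the new bond C4-C2 reach the midpoint of its change? C4-C2 reaches half of its change at 49% of the stretch of the path in which the bonds change.

Now we turn back to C4-C2 and read its length once again. 72% into the stretch of the path in which the bonds change, the electronic energy at B3LYP-D3(BJ)/def2-SVP in the gas phase stands at 3.6 kcal/mol below the minimum at the reactant end of the path; C4-C2 is 1.93 Å long (bond order 0.80).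

The point at 72% of that stretch is not the path's end: its energy stands 34.7 kcal/mol above the minimum at the product end of the path. The step has a -38.3 kcal/mol reaction energy in electronic energy between the minima at the two ends of the path at B3LYP-D3(BJ)/def2-SVP in the gas phase. B3LYP-D3(BJ)/def2-SVP puts this step's reaction energy too high: on the same geometries ωB97M-V/def2-TZVP gives -49.3 kcal/mol.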